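`CCOC(=O)[C:2]#[N+:7][S-:4].Fc1cc(F)cc([C:5]#[N:3])c1`

You have two bonds to make in this step, C2-N3 and S4-C5, and no bond that the drawing marks as broken. Here is the reaction as drawn, with labels on the reacting atoms: `CCOC(=O)[C:2]#[N+:7][S-:4].Fc1cc(F)cc([C:5]#[N:3])c1>>CCOC(=O)[c:2]1[n:7][s:4][c:5](-c2cc(F)cc(F)c2)[n:3]1`. As drawn, from left to right, this step is a 1,3-dipolar cycloaddition of a nitrile sulfide to a cyano group.

Let us read the left partner, `CCOC(=O)[C:2]#[N+:7][S-:4]`, from its ester end. The ethyl ester group stands on C2. C2 is joined to N7 by a triple bond, and N7 carries a formal plus charge. N7 is joined to S4, and S4 carries a formal minus charge. You can think of this partner as a chain of three atoms, C2, N7 and S4, with a carbon at one end and a sulfur at the other. The second partner, `Fc1cc(F)cc([C:5]#[N:3])c1`, is a benzene ring with two fluorine atoms and a cyano group, in which C5 is joined to N3 by a triple bond.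

Now pair up the ends: C2 bonds to N3, and S4 bonds to C5. The product holds a five-membered ring. Going round it, you meet C2, N7, S4, C5 and N3. The ester group stays on C2 and the fluorinated benzene ring stays on C5. On the left C2-N7 and N3-C5 stand as triple bonds; on the right both are bonds of the ring.

We are ready to walk the path, and two conventions come along with us. Unless the sentence names something else, read every energy as electronic energy at B3LYP-D3(BJ)/def2-SVP in the gas phase and every barrier as measured from the complex of the two partners. Also, by bond order is meant the Wiberg bond order in the IAO basis, by charge the IAO charge. The path runs in one stage.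

Where does the transition state lie? The transition state is reached at 29% of the stretch of the path in which the bonds change. How far have the bond changes come there? Judged by how far the bond changes have come at the transition state, 21% on average (under 40% early, over 60% late), the transition state is early; the per cent of the stretch says where it lies on the way, which is another measure. How high is the climb to it? The calculation gives a 12.6 kcal/mol barrier above the complex of the two partners, in electronic energy at B3LYP-D3(BJ)/def2-SVP in the gas phase. Beside it stands a 15.0 kcal/mol barrier above the complex of the two partners, in electronic energy at ωB97M-V/def2-TZVP//B3LYP-D3(BJ)/def2-SVP in the gas phase.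

Now put your finger on C2-N3 and S4-C5. What do they look like at the saddle point? Once 29% of the stretch of the path in which the bonds change lies behind, the electronic energy at B3LYP-D3(BJ)/def2-SVP in the gas phase has come to 12.6 kcal/mol above the complex of the two partners; C2-N3 measures 2.02 Å (bond order 0.31), S4-C5 measures 2.78 Å (0.19).

Take C2-N3 and S4-C5 again, on the way towards the ring: once 98% of that stretch lies behind, the energy has come to -35.6 kcal/mol; C2-N3 measures 1.39 Å (bond order 1.21), S4-C5 measures 1.88 Å (1.05).

From the point at 98% of that stretch the energy has 11.3 kcal/mol yet to fall to the minimum at the product end of the path. The calculation finds a reaction energy of -46.9 kcal/mol between the minima at the two ends of the path, in electronic energy at B3LYP-D3(BJ)/def2-SVP in the gas phase.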